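`C[Si](C)(C)C[C@@H:9]1[CH:3]=[CH:1][S:7]1`

One bond has to break, S7-C9, in the step drawn as `C[Si](C)(C)C[C@@H:9]1[CH:3]=[CH:1][S:7]1>>C[Si](C)(C)C/[CH:9]=[CH:3]/[CH:1]=[S:7]`. Take nothing from the arrow on trust and read the two sides atom by atom. The reactant's ring has four atoms. S7 is joined to C1 and to C9 on the left, and on the right it carries one bond only, a double bond to C1. The trimethylsilylmethyl group stands on C9 on both sides. Read across the arrow, S7-C1 rises to a double bond. C3-C9 rises to a double bond as well, and C1-C3 drops to a single bond. On the right, C3-C9 is drawn trans.

As drawn, from left to right, this step is a four-electron ring opening of a 2H-thiete.

The drawing shows two ends. A height, a place on the path and a bond length have to come from the calculation, and each has to be checked at the atoms themselves. Two conventions come ahead of any figure. Unless the sentence names something else, read every energy as electronic energy at B3LYP-D3(BJ)/def2-SVP in the gas phase and every barrier as measured from the minimum at the reactant end of the path. Bond orders are Wiberg bond orders in the IAO basis and charges are IAO charges.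

The bond to test is S7-C9, the one that has to go. How long is it near the start of the stretch, and where does the energy stand there? 3% into the stretch of the path in which the bonds change, the electronic energy at B3LYP-D3(BJ)/def2-SVP in the gas phase stands at 5.1 kcal/mol above the minimum at the reactant end of the path; S7-C9 is 2.03 Å long (bond order 0.90).

S7 and C9 are the atoms to look at again. Where does the transition state lie? The transition state lies at 52% of the stretch of the path in which the bonds change. And what length and bond order does S7-C9 have at that spot? 52% into the stretch of the path in which the bonds change, the electronic energy at B3LYP-D3(BJ)/def2-SVP in the gas phase stands at 13.2 kcal/mol above the minimum at the reactant end of the path; S7-C9 is 2.44 Å long (bond order 0.57).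

From the point at 52% of that stretch the energy has 25.1 kcal/mol yet to fall to the minimum at the product end of the path. The step has a reaction energy that comes to -11.9 kcal/mol between the minima at the two ends of the path, in electronic energy at B3LYP-D3(BJ)/def2-SVP in the gas phase.

How far has S7-C9 changed at the transition state, judged by its bond order? At the transition state the breaking bond stands at 46% of its change in bond order; under 40% counts as early and over 60% as late, so it is central; the per cent of the stretch measures something else, the place on the way. And where on the path does S7-C9 reach the middle of its change? S7-C9 has made half of its change by 55% of the stretch of the path in which the bonds change.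

How high is the barrier, and does a second method give the same height? The calculation finds a barrier of 13.2 kcal/mol above the minimum at the reactant end of the path, in electronic energy at B3LYP-D3(BJ)/def2-SVP in the gas phase, and right beside it stands a barrier of 18.6 kcal/mol above the minimum at the reactant end of the path, in electronic energy at ωB97M-V/def2-TZVP//B3LYP-D3(BJ)/def2-SVP in the gas phase.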